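`O=[C:7]([CH:9]=[N+:4]=[N-:5])[CH2:6]CC1CCC1`

Three bonds have to be made or broken, C6-C9, C6-C7 and C9-N4, in this reaction: `O=[C:7]([CH:9]=[N+:4]=[N-:5])[CH2:6]CC1CCC1>>[N:5]#[N:4].O=[C:7]=[CH:9][CH2:6]CC1CCC1`. The step drawn here, read from left to right, is a Wolff rearrangement. On the left stands a single molecule, the diazoketone `[N-:5]=[N+:4]=[CH:9][C:7](=O)[CH2:6]CC1CCC1`. C7 is its carbonyl carbon: it bears the oxygen by a double bond and has two carbon neighbours, C9 and C6. C9 is the diazo carbon, with one hydrogen, a single bond to C7 and a double bond to N4. As drawn, N4 carries a formal plus charge and the end atom N5 a formal minus charge, and a double bond joins the two nitrogens. C6 is a methylene carbon with two hydrogens. From C6 the chain runs on through a second methylene group to a cyclobutane, a four-membered ring of carbon atoms attached to the chain at one of them. No bond of that chain beyond C6, and no bond of the ring, is among those that change. On the nitrogen side, C9-N4 breaks and N4-N5 rises to a triple bond, and the two nitrogens stand apart as the neutral molecule `N#N`. On the carbon side, C6-C7 breaks and C6-C9 forms: C6 and its chain change partner from C7 to the neighbouring carbon C9. In the same step C7-C9 rises to a double bond. The new molecule is the ketene `O=[C:7]=[CH:9][CH2:6]CC1CCC1`, in which C7 bears two double bonds, one to the oxygen and one to C9, and C9 bears its hydrogen and C6. Both barriers count from the reactant at its lowest located minimum, at B3LYP-D3(BJ)/def2-SVP in the gas phase, with geometries and harmonic frequencies of that level; in this class one molecule passes through the saddle point. Vibrations keep half a quantum each even at absolute zero: the zero-point energy; its change on the way to the saddle point goes into the barrier. 43.6 kcal/mol in electronic energy, 40.0 kcal/mol with zero-point energy: a correction of -3.6 kcal/mol. Over 104 counted reactions of the class: a median of -3.6 kcal/mol, -3.9 kcal/mol to -3.3 kcal/mol for four in five. For a further reaction of the class: its electronic barrier less 3.6 kcal/mol, margin 0.3 kcal/mol: enough in at least four of five counted reactions. Here: 43.6 kcal/mol less 3.6 kcal/mol leaves 40.0 kcal/mol, against 40.0 kcal/mol computed: 0.0 kcal/mol apart, inside the margin. This step's electronic barrier is better taken from ωB97M-V/def2-TZVP, which on the same geometries gives 33.4 kcal/mol.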